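The bonds to be made and broken are read off the labelled reaction `C[C:7](=[C:6]=O)[C@H:4](C)N>>C[C@H:7]1[C:6](=O)[C@:4]1(C)N`. A carbon-carbon bond forms, a carbon-hydrogen bond forms, a carbon-hydrogen bond breaks and a carbon-carbon double bond becomes a single bond: this step and the other members of its class, steps that start from one molecule, taken from a public data set and computed anew, share this pattern of bonds. The sorting looks at the changing bonds and at which of them share an atom, at nothing beyond in the molecule; the members hold up to 9 non-hydrogen atoms.

C7-H4 and C4-C6 have to be made, and C4-H4 has to be broken. The reactant is an open-chain ketene: C6 carries the oxygen by a double bond and is doubly bonded to C7 on its other side. C7 bears a methyl group and is singly bonded to C4. C4 is a stereocentre and bears a methyl group, an amino group and H4. H4 is the atom that changes its partner, passing from C4 to C7. C7-C6 drops to a single bond. At the saddle point the reacting atoms C4, C6, C7 and H4 form a ring of four atoms. The product is a cyclopropanone, and what is new in it is the three-membered ring closed by C4-C6: C4 now bears its methyl and amino groups with no hydrogen, while C7 bears its methyl group and the former H4 and has become a second stereocentre.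

The two barriers are taken from the minimum at the reactant end of the path; one level serves throughout, B3LYP-D3(BJ)/def2-SVP in the gas phase, for geometries and harmonic frequencies too; in this class one molecule passes through the saddle point. The energy that vibrations keep at absolute zero, the zero-point energy, differs between starting point and saddle point: that difference is added to the electronic barrier. This step has an electronic barrier of 67.8 kcal/mol; with zero-point energy it stands at 64.4 kcal/mol: a correction of -3.4 kcal/mol. In the 53 steps counted for this class the median correction is -3.5 kcal/mol, four in five from -4.1 kcal/mol to -2.7 kcal/mol; this step's correction lies inside that range. With only the electronic barrier of a further step in hand: take off 3.5 kcal/mol, keep 0.8 kcal/mol as margin; at least four of five counted steps lay inside. For this step the median correction gives 64.3 kcal/mol, the computed barrier 64.4 kcal/mol: a gap of 0.1 kcal/mol, inside the margin.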